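In `[CH3:7][OH:5].Fc1cccc(C[CH:6]=[O:8])c1>>[CH2:7]=[O:5].Fc1cccc(C[CH2:6][OH:8])c1`, the bonds H7-C6 and H5-O8 have to be made, and the bonds H7-C7 and O5-H5 have to be broken. The step drawn here, read from left to right, is an uncatalysed transfer of two hydrogens from an alcohol to a carbonyl group. The alcohol is methanol, `[CH3:7][OH:5]`: C7 carries three hydrogens, H7 among them, and is singly bonded to O5, which carries H5. The carbonyl partner is an aldehyde, `[O:8]=[CH:6]Cc1cccc(F)c1`. Its carbonyl carbon C6 is double-bonded to O8 and carries one hydrogen and a methylene group. That methylene group joins C6 to a six-membered benzene ring, and a fluorine stands on the ring meta to the methylene group. The ring, the fluorine and the methylene group lie outside the list of changing bonds, and no carbon-carbon bond forms or breaks anywhere in the step. The two hydrogens that travel start on adjacent atoms of methanol, H7 on C7 and H5 on O5, and they land on adjacent atoms of the other molecule, the former H7 on C6 and the former H5 on O8. The carbon-oxygen bonds answer to this: C7-O5 rises to a double bond, and C6-O8 drops to a single bond. The products are formaldehyde, `[CH2:7]=[O:5]`, in which C7 bears two hydrogens and a double bond to O5, and a primary alcohol, `[OH:8][CH2:6]Cc1cccc(F)c1`, in which C6 now bears the former H7 beside its aldehyde hydrogen and O8 bears the former H5. Counted from the separated molecules: electronic energies, gas phase, geometries from B3LYP-D3(BJ)/def2-SVP throughout. This step's barrier is 21.0 kcal/mol at B3LYP-D3(BJ)/def2-SVP and 29.7 kcal/mol at ωB97M-V/def2-TZVP: it moves by +8.7 kcal/mol. For that change the class's median is +9.0 kcal/mol over 51 steps computed alike; eight of ten lie between +8.6 kcal/mol and +10.0 kcal/mol; this step lies inside that span. In eight of ten or more of these steps the class's median, added to the barrier at B3LYP-D3(BJ)/def2-SVP, gave the barrier at ωB97M-V/def2-TZVP to within 1.0 kcal/mol: on a next step of the class computed alike allow for that much. For this step the sum is 30.0 kcal/mol and the barrier at ωB97M-V/def2-TZVP 29.7 kcal/mol: 0.3 kcal/mol apart, within the allowance; with nothing added the two barriers lie 8.7 kcal/mol apart; this step is one of the 51 steps counted.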